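`Br[C:7]#[N+:4][O-:2].CC(C)N(C)[C:3]#[N:1]`

Question: what does putting bromine in place of hydrogen on C7 change in this ring-forming step, at the barrier and at the transition state?

The partner `CC(C)N(C)[C:3]#[N:1]` stays the same in both reactions, with its N1-C3 triple bond and, on C3, an amino nitrogen that bears a methyl and an isopropyl group. The other reactant is a nitrile oxide in both cases, with C7 triply bonded to N4 and N4 bonded to O2. Drawn for the bromo member, the whole step is `Br[C:7]#[N+:4][O-:2].CC(C)N(C)[C:3]#[N:1]>>CC(C)N(C)[c:3]1[o:2][n:4][c:7](Br)[n:1]1`. Two bonds form in each reaction, C7-N1 and O2-C3. The product of the bromo member, `CC(C)N(C)[c:3]1[n:1][c:7](Br)[n:4][o:2]1`, holds a five-membered ring, and the hydrogen member closes the same kind of ring in `CC(C)N(C)[c:3]1[n:1][cH:7][n:4][o:2]1`. Around that ring the atoms run O2, N4, C7, N1, C3.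

One thing differs: the group on C7, hydrogen in `[CH:7]#[N+:4][O-:2]` and bromine in `[O-:2][N+:4]#[C:7]Br`. C7 gains a bond in this step, and the group stands directly on that reacting atom. What does this exchange do to the barrier, and what does each transition state look like?

The level is ωB97M-V/def2-TZVP//B3LYP-D3(BJ)/def2-SVP in the gas phase and the energies are given in electronic energy, unless something else is named; a barrier is counted from the separated molecules. In the calculation, going from the hydrogen member to the bromo member lowers the barrier in electronic energy above the separated molecules at ωB97M-V/def2-TZVP//B3LYP-D3(BJ)/def2-SVP in the gas phase by 3.9 kcal/mol, from 14.8 kcal/mol to 10.9 kcal/mol.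

Now the two transition states. The charges are IAO charges and the bond orders are of Wiberg's kind, in the IAO basis, at B3LYP-D3(BJ)/def2-SVP. The transition state is early in both members. The bond to ask about next is C7-N1, on the atom that carries the group. Then comes O2-C3, at the other end of the nitrile oxide. Their progress and the charges on their four atoms come as one finding: the two members are about the same in the mean share of their change in bond order that the two forming bonds have made, the charge on C7, the charge on O2, the charge on N1 and the charge on C3, all at the transition state.

How evenly do the two forming bonds change? In the optimised structures, the synchronicity at the transition state of the hydrogen member, 0.66, is smaller than that at the transition state of the bromo member, 0.72.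

For the end of the step, with the ring closed in both members, the reaction energy in electronic energy between the separate, relaxed molecules of the two sides at ωB97M-V/def2-TZVP//B3LYP-D3(BJ)/def2-SVP in the gas phase for the hydrogen member, -66.9 kcal/mol, is higher than that for the bromo member, -74.4 kcal/mol.

Back at the barrier, with the method of the geometry optimisation, the barrier in electronic energy above the separated molecules at B3LYP-D3(BJ)/def2-SVP in the gas phase for the bromo member, 7.0 kcal/mol, is lower than that for the hydrogen member, 10.4 kcal/mol.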